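`FC(F)(F)[C:8]([CH:9]=[CH2:3])=[CH2:7].C/[N:4]=[CH:2]/c1ccncc1`

What happens to the barrier when the group on C8 of the diene is swapped, and what else moves along with it?

Let us start at that one position. C8 is the carbon that varies, and six groups are tried on it: trifluoromethyl, chloro, fluoro, methyl, bromo and formyl. The partner is the imine `C/N=C/c1ccncc1` in all six.

Here is the trifluoromethyl member as a whole reaction, with its reacting atoms labelled: `FC(F)(F)[C:8]([CH:9]=[CH2:3])=[CH2:7].C/[N:4]=[CH:2]/c1ccncc1>>C[N:4]1[CH2:3][CH:9]=[C:8](C(F)(F)F)[CH2:7][C@H:2]1c1ccncc1`. Read it from the left. The diene has its two ends at C7 and C3, with C8 and C9 between them, and the imine offers C2 and N4. Two bonds form, C7-C2 and C3-N4. In each of the six members the reacting atoms form a ring of six atoms at the transition state. On the way to the product C8-C9 rises to a double bond, C7-C8 drops to a single bond, C9-C3 drops to a single bond and C2-N4 drops to a single bond.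

Now for what differs. The group sits on C8, an inner carbon of the diene. C8 takes part in neither new bond, yet it is bonded directly to C7, which does. C3 lies two bonds away from C8, through C9. The group stays on C8 in the product, as the formyl member shows: `CN1CC=C(C=O)C[C@H]1c1ccncc1`.

As drawn, the members fall into two groups of three. In the chloro, fluoro and bromo members a single halogen atom is attached to C8: `[CH2:3]=[CH:9][C:8](=[CH2:7])Cl`, `[CH2:3]=[CH:9][C:8](=[CH2:7])F` and `[CH2:3]=[CH:9][C:8](=[CH2:7])Br`. In the methyl, trifluoromethyl and formyl members a carbon atom is attached to C8: `C=CC(=C)C`, `C=CC(=C)C(F)(F)F` and `C=CC(=C)C=O`. Of these three, the formyl group alone brings a double bond of its own, a carbon-oxygen one.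

Two questions are open now. How high is the barrier for each group, and does the split into halogen and carbon groups show up in it? Before the numbers come in, one convention: unless something else is named, barriers are counted from the separated molecules and given in electronic energy, in the gas phase, at ωB97M-V/def2-TZVP//B3LYP-D3(BJ)/def2-SVP.

Start with the trifluoromethyl and chloro members, where the barrier in electronic energy above the separated molecules at ωB97M-V/def2-TZVP//B3LYP-D3(BJ)/def2-SVP in the gas phase for the chloro member, 20.9 kcal/mol, is higher than that for the trifluoromethyl member, 19.6 kcal/mol. Next, put the bromo and formyl members side by side: the barrier in electronic energy above the separated molecules at ωB97M-V/def2-TZVP//B3LYP-D3(BJ)/def2-SVP in the gas phase for the bromo member, 20.5 kcal/mol, and that for the formyl member, 20.1 kcal/mol, are about the same. That leaves the fluoro and methyl members, and here the barrier in electronic energy above the separated molecules at ωB97M-V/def2-TZVP//B3LYP-D3(BJ)/def2-SVP in the gas phase for the fluoro member, 21.7 kcal/mol, is lower than that for the methyl member, 23.2 kcal/mol. The six barriers cover a range of 3.6 kcal/mol between the lowest and the highest value of the barrier in electronic energy above the separated molecules at ωB97M-V/def2-TZVP//B3LYP-D3(BJ)/def2-SVP in the gas phase in the series.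

Now look at the transition state itself. To follow the two new bonds we need a measure: the bond orders are of Wiberg's kind, in the IAO basis, at B3LYP-D3(BJ)/def2-SVP. At what point on the path does the transition state stand? The transition state is early in all six members. Which of the two new bonds has come further in the trifluoromethyl member? C7-C2 has covered 18% of the way to its product bond order at the transition state of the trifluoromethyl member, and C3-N4 has covered 53% of the way to its product bond order. Turn then to the formyl member, with the double bond in its group: C7-C2 has covered 22% of the way to its product bond order at the transition state of the formyl member, and C3-N4 has covered 51% of the way to its product bond order. How evenly do the two new bonds change in each member? In rising order of the synchronicity at the transition state: the trifluoromethyl member, 0.50, and the fluoro member, 0.51, and the bromo member, 0.53, and the chloro member, 0.53, and the methyl member, 0.53, about the same; the formyl member, 0.61.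

One quantity remains, the energy of the whole step from one side to the other: in rising order of the reaction energy in electronic energy between the separate, relaxed molecules of the two sides at ωB97M-V/def2-TZVP//B3LYP-D3(BJ)/def2-SVP in the gas phase: the formyl member, -37.1 kcal/mol; the trifluoromethyl member, -35.1 kcal/mol; the methyl member, -33.4 kcal/mol, and the bromo member, -33.2 kcal/mol, and the chloro member, -33.0 kcal/mol, about the same; the fluoro member, -31.6 kcal/mol.

Does the reaction energy go along with the barrier here?

Among the six members, in six of the seven pairs that differ in both, the lower barrier in electronic energy above the separated molecules at ωB97M-V/def2-TZVP//B3LYP-D3(BJ)/def2-SVP in the gas phase goes with the lower reaction energy between the separate, relaxed molecules of the two sides, in the other one with the higher; in two further pairs the barrier differs though the reaction energy does not.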